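Reading `O=[C:7]=[CH:1]Cl.C1C[CH:6]=[CH:2]1>>O=[C:7]1[C@@H:1](Cl)[C@@H:6]2CC[C@H:2]12` from the left, a chlorine and a hydrogen sit on C1, next to C7, which holds the oxygen; C2 and C6 each bear one hydrogen and belong to a four-membered ring with two methylene groups. As drawn, from left to right, this step is a [2+2] cycloaddition of a ketene with an alkene to a cyclobutanone. The ketene has C1 double-bonded to C7, and C7 double-bonded to oxygen. The alkene is cyclobutene, with its double bond between C2 and C6. Two bonds form, C1-C6 and C7-C2. C1-C7 drops to a single bond, and C2-C6 drops to a single bond. The product has a new four-membered ring of C1, C7, C2 and C6, fused to the original ring along C2-C6, with C7 as its ketone carbon and the chlorine on the ring carbon C1 beside it. Counted from the separated molecules: electronic energies, gas phase, geometries from B3LYP-D3(BJ)/def2-SVP throughout. This step's barrier reads 18.0 kcal/mol at M06-2X/def2-TZVP and 18.2 kcal/mol at ωB97M-V/def2-TZVP, a move by +0.2 kcal/mol. For that change the class's median is 0.0 kcal/mol over 76 steps computed alike; eight of ten lie between -0.5 kcal/mol and +0.5 kcal/mol; this step lies inside that span. In the median the class hardly moves, by 0.0 kcal/mol: what matters is the allowance; what carries over to a next step computed alike is the barrier at M06-2X/def2-TZVP plus the class's median, with an allowance of 0.5 kcal/mol, as an estimate of the barrier at ωB97M-V/def2-TZVP: the sum lay that near in eight of ten or more of the steps counted. Taken as it is, this step's barrier at M06-2X/def2-TZVP misses the one at ωB97M-V/def2-TZVP by 0.2 kcal/mol; once the median is added the distance is 0.2 kcal/mol (the sum: 18.0 kcal/mol): within the allowance. This step belongs to the 76 steps counted.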